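Let us start with what the drawing itself tells us. The reactant is `C[CH:6]1C[C:8]1(C)[N:7]=[C:3]=O`, a three-membered carbon ring. C8 is a ring carbon that carries a methyl group and the isocyanate nitrogen N7. C6 is its ring neighbour and carries the other methyl group and a hydrogen. N7 is double-bonded to C3, and C3 is double-bonded to oxygen. The product is `C[CH:6]1C[C:8]2(C)[C:3](=O)[N:7]12`. Here N7 and C8 are shared by two rings: a three-membered one that holds the carbonyl carbon C3, and a four-membered one that holds C6 and the methylene carbon.

We can read the bookkeeping from the two drawings. C8-C3 forms, C6-N7 forms, and C8-C6 breaks. The drawn double bond N7-C3 drops to a single bond. The four reacting atoms C6, C8, C3 and N7 make up a four-membered ring at the transition state.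

What would one expect from the structures alone? The forecaster pictured a shift of C6 from C8 to the neighbouring N7, and it reasoned that C8 would make up for its lost bond by closing onto C3. In such a migration the old bond should loosen while the migrating carbon bridges the two centres, so C8-C6 was expected to change before C6-N7. The forecaster reasoned that all three changes would be coupled through one bridging geometry, so the path should run in one stage with no intermediate. The forecaster judged the product to be much higher in energy than the reactant, and it concluded that the transition state would be late. The forecaster thought that the isocyanate would give up its delocalisation while two small rings are built, so it expected a very high barrier.

Now we walk the path from the reactant end. Two conventions go on the board. For the bonds, bond orders are Wiberg bond orders in the IAO basis. For the energies, what follows is electronic energy at B3LYP-D3(BJ)/def2-SVP in the gas phase wherever nothing else is named, with each barrier counted from the minimum at the reactant end of the path.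

Our opening stop lies near the start, and we look at all three bonds at once: at 24% of the stretch of the path in which the bonds change the electronic energy at B3LYP-D3(BJ)/def2-SVP in the gas phase is 63.8 kcal/mol above the minimum at the reactant end of the path, with C8-C3 at 1.77 Å (bond order 0.37), C6-N7 at 2.32 Å (0.04), C8-C6 at 1.63 Å (0.78).

Which bond sets off the sequence? The calculation gives a plain statement here: along the path C8-C3 changes before C8-C6. The same question can be put for the new bond to nitrogen: along the path C8-C3 changes before C6-N7. On the sequence of the two remaining bonds: the blind forecast that C8-C6 would change before C6-N7 along the path has the numbers leaning in its favour: they put C8-C6 ahead, though not by enough on every measure for a firm call.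

Where does the top of the path lie? In the calculation, the transition state comes at 61% of the stretch of the path in which the bonds change. On its position: the blind forecast that the transition state would be late does not hold: judged by how far the bond changes have come, the transition state is central.

How high is that top? The calculation gives a barrier of 81.5 kcal/mol in electronic energy above the minimum at the reactant end of the path at B3LYP-D3(BJ)/def2-SVP in the gas phase. On the same geometries the second level gives a barrier of 76.6 kcal/mol in electronic energy above the minimum at the reactant end of the path at ωB97M-V/def2-TZVP//B3LYP-D3(BJ)/def2-SVP in the gas phase. On the height: the blind forecast of 60.0 kcal/mol for the barrier in electronic energy above the minimum at the reactant end of the path at B3LYP-D3(BJ)/def2-SVP in the gas phase came out 21.5 kcal/mol too low.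

Past the top we look again at the same three bonds, now with an eye on C6 and its two partners: at 76% of the stretch of the path in which the bonds change the electronic energy at B3LYP-D3(BJ)/def2-SVP in the gas phase is 76.9 kcal/mol above the minimum at the reactant end of the path, with C8-C3 at 1.48 Å (bond order 0.88), C6-N7 at 1.97 Å (0.55), C8-C6 at 1.98 Å (0.23).

That leaves the shape of the whole path: the blind forecast that the path would run in one stage holds: the path has a single stage.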